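`N1C(C(=C(C1=O)c1c2c([nH]c1)cccc2)c1cn(CC(N(C[CH:8]=[CH2:6])c2[c:3]c(C(OC)=O)n(c2)C)=O)c2c1cccc2)=O`

Student: What does this radical do with its allyl group, and what does it cost?

Tutor: Let us pin that down with one question: how close do C3 and C6 come at the transition state? Look at the drawing: `N1C(C(=C(C1=O)c1c2c([nH]c1)cccc2)c1cn(CC(N(C[CH:8]=[CH2:6])c2[c:3]c(C(OC)=O)n(c2)C)=O)c2c1cccc2)=O>>c12c(c(cn2CC(N2C[CH:8][CH2:6][c:3]3c2cn(c3C(OC)=O)C)=O)C2=C(c3c[nH]c4c3cccc4)C(=O)NC2=O)cccc1`. In kind, the step is an attack of an aryl radical on an allyl group that closes a six-membered ring.

The reactant holds a five-membered ring with one nitrogen, and that nitrogen bears a methyl group. C3 is a carbon of that ring and carries the unpaired electron. Its neighbours in the ring are a carbon bearing the ester group and a carbon bearing the amide nitrogen. That amide nitrogen also carries the allyl group, whose terminal carbon is C6 and whose inner carbon is C8. The amide carbonyl carries a methylene group, and behind it stand two indole units joined through a maleimide ring.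

Comparing the two sides, C6-C3 forms and C6-C8 becomes a single bond. In the product C8 carries the unpaired electron.

Two questions stay open from the drawing alone. How long is the forming bond at the saddle point, and how much has the double bond changed there? The calculation finds a C6-C3 distance of 2.42 Å at the saddle and a C6-C8 distance of 1.34 Å at the saddle. For comparison, the reactant has C6-C8 of length 1.32 Å at the start of the path. The product has C6-C8 at 1.50 Å in the path's last minimum and a C6-C3 distance of 1.50 Å at the path's end.

Now the cost. For the energies, the measure is gas-phase electronic energy, from the minimum at the start of the path. The coordinates and energies were produced by a neural network potential, OrbMol v2. How high is the climb? This ring closure has a barrier that comes to 1.9 kcal/mol. And where does the step finish? The whole step comes with a reaction energy of -46.3 kcal/mol from the first minimum to the last. A single initial conformer lies behind the barrier. The potential approximates ωB97M-V/def2-TZVPD.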